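`CC(=O)[CH:1]=[N+:3]=[N-:4].COC[CH:7]=[C:8](C)C`

Study notes, one step. C1 carries a hydrogen and an acetyl group and is joined to N3, with N4 at the end of the chain. On the alkene, C7 carries a hydrogen and a methoxymethyl group, and C8 carries two methyl groups. The reaction as drawn is `CC(=O)[CH:1]=[N+:3]=[N-:4].COC[CH:7]=[C:8](C)C>>COC[C@@H:7]1[C@H:1](C(C)=O)[N:3]=[N:4][C:8]1(C)C`.

As drawn, from left to right, this step is a 1,3-dipolar cycloaddition of a diazo compound to an alkene.

The new bonds are C1-C7 and N4-C8. C1-N3 and C7-C8 each drop to a single bond. The drawn product has a five-membered ring with two neighbouring nitrogens.

The forecaster reasoned that the acetyl group would delocalize the charge of the diazo unit. It expected bending that unit into the transition state to cost energy. The forecaster argued that the two methyl groups on C8 would push the barrier up. The alkene was thought to offer the dipole only a moderate match. It expected the barrier to sit above that of a well-matched pair.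

For the reaction energy, the forecaster reasoned that two new single bonds would take the place of two pi bonds. It expected a clear release of energy, trimmed by the lost conjugation of the acetyl group and by the fully substituted ring carbon.

Time for the calculation. The setting, unless another is named: electronic energy, ωB97M-V/def2-TZVP//B3LYP-D3(BJ)/def2-SVP, the gas phase, with a barrier measured from the separated molecules.

The calculation finds an 18.9 kcal/mol barrier at ωB97M-V/def2-TZVP//B3LYP-D3(BJ)/def2-SVP in the gas phase, in electronic energy, above the separated molecules. On the height of this climb, the blind forecast of 22.0 kcal/mol for the barrier in electronic energy above the separated molecules at ωB97M-V/def2-TZVP//B3LYP-D3(BJ)/def2-SVP in the gas phase lies 3.1 kcal/mol over the calculated value.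

Now the kinds of energy, one at a time. Zero-point energy is the vibrational energy that a molecule keeps even at absolute zero. With that term included, the saddle point stands at a 20.4 kcal/mol barrier at ωB97M-V/def2-TZVP//B3LYP-D3(BJ)/def2-SVP in the gas phase, in electronic energy with zero-point energy, above the separated molecules. Enthalpy brings a 19.5 kcal/mol barrier at ωB97M-V/def2-TZVP//B3LYP-D3(BJ)/def2-SVP in the gas phase, in enthalpy, above the separated molecules. Free energy comes next, with a 35.4 kcal/mol barrier at ωB97M-V/def2-TZVP//B3LYP-D3(BJ)/def2-SVP in the gas phase, in free energy (harmonic, 1 atm), above the separated molecules. The treatment of low modes gives a 35.1 kcal/mol barrier at ωB97M-V/def2-TZVP//B3LYP-D3(BJ)/def2-SVP in the gas phase, in free energy (low modes after Grimme, 1 atm), above the separated molecules. A change of standard state brings a 33.5 kcal/mol barrier at ωB97M-V/def2-TZVP//B3LYP-D3(BJ)/def2-SVP in the gas phase, in free energy (harmonic, 1 M), above the separated molecules. Both changes at once give a 33.2 kcal/mol barrier at ωB97M-V/def2-TZVP//B3LYP-D3(BJ)/def2-SVP in the gas phase, in free energy (low modes after Grimme, 1 M), above the separated molecules.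

The other zero is the complex of the two partners. From there the path shows a 26.4 kcal/mol barrier at ωB97M-V/def2-TZVP//B3LYP-D3(BJ)/def2-SVP in the gas phase, in electronic energy, above the complex of the two partners. Free energy from that complex comes to a 30.0 kcal/mol barrier at ωB97M-V/def2-TZVP//B3LYP-D3(BJ)/def2-SVP in the gas phase, in free energy (harmonic, 1 atm), above the complex of the two partners. How far apart do the two zeros lie? Counted from the complex of the two partners the barrier in electronic energy at B3LYP-D3(BJ)/def2-SVP in the gas phase is 10.1 kcal/mol higher than counted from the separated molecules. One caution: in a basis of this size each partner borrows the other's basis functions once the two are close, which lowers the complex and the transition state by a few kcal/mol against the separated molecules (basis-set superposition).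

Last, where the step leads. The path has a -25.6 kcal/mol reaction energy at ωB97M-V/def2-TZVP//B3LYP-D3(BJ)/def2-SVP in the gas phase, in electronic energy, between the minima at the two ends of the path. It also shows a -18.0 kcal/mol reaction energy at B3LYP-D3(BJ)/def2-SVP in the gas phase, in electronic energy, between the minima at the two ends of the path. The two sides have a -34.9 kcal/mol reaction energy at ωB97M-V/def2-TZVP//B3LYP-D3(BJ)/def2-SVP in the gas phase, in electronic energy, between the separate, relaxed molecules of the two sides. The blind forecast of -27.0 kcal/mol for the reaction energy in electronic energy between the separate, relaxed molecules of the two sides at ωB97M-V/def2-TZVP//B3LYP-D3(BJ)/def2-SVP in the gas phase lies 7.9 kcal/mol over the calculated value.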